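Look at the drawing with me: `CC(C)[N:8]=[N+:3]=[N-:9].COC[C:6]#[N:5]>>COC[c:6]1[n:8](C(C)C)[n:3][n:9][n:5]1`. N8 carries the isopropyl group, N3 is its neighbour, and N9 stands at the end of that chain. C6 carries the methoxymethyl group and is triple-bonded to N5. As drawn, from left to right, this step is a 1,3-dipolar cycloaddition of an organic azide to a cyano group. Which bonds have to form? N8-C6 forms, and N9-N5 forms. The product has a ring of five atoms: C6, N8, N3, N9 and N5.

Between the two ends lies one saddle point, and you can quote its barrier as several different numbers. From which starting point do you count? At which level of theory? In which medium?

Let us fix a convention: energies are given in electronic energy at ωB97M-V/def2-TZVP//B3LYP-D3(BJ)/def2-SVP in the gas phase and a barrier is counted from the separated molecules, unless something else is named. How high is the barrier, then? The calculation arrives at a barrier that comes to 22.4 kcal/mol above the separated molecules, in electronic energy at ωB97M-V/def2-TZVP//B3LYP-D3(BJ)/def2-SVP in the gas phase.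

Now, what is the zero? The two partners also form a complex, the minimum at the reactant end of the path. The same saddle point has a barrier that comes to 27.4 kcal/mol above the complex of the two partners, in electronic energy at ωB97M-V/def2-TZVP//B3LYP-D3(BJ)/def2-SVP in the gas phase. Now look at the level on which the geometries were optimised, where you can set the two zeros directly against each other. Counted from the complex of the two partners the barrier in electronic energy at B3LYP-D3(BJ)/def2-SVP in the gas phase is 7.8 kcal/mol higher than counted from the separated molecules. The depth of the complex is no sharp number here: in a double-zeta basis close partners borrow each other's basis functions, and that lowers both the complex and the transition state by a few kcal/mol against the separated molecules.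

What happens when you keep the geometries and change the level? On the geometries optimised at B3LYP-D3(BJ)/def2-SVP, the saddle point's and those of the minima on both sides, the barrier in electronic energy above the separated molecules in the gas phase comes to 16.1 kcal/mol at B3LYP-D3(BJ)/def2-SVP, 16.0 kcal/mol at B3LYP-D3(BJ)/6-31G(d), 20.2 kcal/mol at M06-2X/6-31G(d), 24.7 kcal/mol at ωB97X-D/def2-TZVP and 22.4 kcal/mol at ωB97M-V/def2-TZVP.

Take each shift in turn. Start with the change of basis set alone: set against B3LYP-D3(BJ)/def2-SVP, B3LYP-D3(BJ)/6-31G(d)//B3LYP-D3(BJ)/def2-SVP moves the barrier, counted from the separated molecules, by 0.1 kcal/mol: the two values count as about the same; both barriers are in electronic energy in the gas phase. Next, functional and basis set both differ: set against B3LYP-D3(BJ)/def2-SVP, M06-2X/6-31G(d)//B3LYP-D3(BJ)/def2-SVP raises the barrier, counted from the separated molecules, by 4.1 kcal/mol; both barriers are in electronic energy in the gas phase. One more level belongs in this row: set against B3LYP-D3(BJ)/def2-SVP, ωB97X-D/def2-TZVP//B3LYP-D3(BJ)/def2-SVP raises the barrier, counted from the separated molecules, by 8.6 kcal/mol; both barriers are in electronic energy in the gas phase.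

And the medium? You have two continuum models for each of two solvents. At B3LYP-D3(BJ)/def2-SVP, in electronic energy, a conductor-like polarizable continuum model of acetonitrile in place of the gas phase raises the barrier, counted from the separated molecules, by 1.4 kcal/mol, and at B3LYP-D3(BJ)/def2-SVP, in electronic energy, the SMD (solvation model based on density) continuum model of acetonitrile in place of the gas phase moves the barrier, counted from the separated molecules, by 0.0 kcal/mol: the two values count as about the same. Now the other solvent. At B3LYP-D3(BJ)/def2-SVP, in electronic energy, a conductor-like polarizable continuum model of toluene in place of the gas phase moves the barrier, counted from the separated molecules, by 0.9 kcal/mol: the two values count as about the same, and at B3LYP-D3(BJ)/def2-SVP, in electronic energy, the SMD (solvation model based on density) continuum model of toluene in place of the gas phase moves the barrier, counted from the separated molecules, by 0.7 kcal/mol: the two values count as about the same.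

Where does the step lead? It ends at the closed ring, `COCc1nnnn1C(C)C`. The step has a -31.7 kcal/mol reaction energy between the minima at the two ends of the path, in electronic energy at ωB97M-V/def2-TZVP//B3LYP-D3(BJ)/def2-SVP in the gas phase. The path also shows a -28.4 kcal/mol reaction energy between the minima at the two ends of the path, in electronic energy at B3LYP-D3(BJ)/def2-SVP in the gas phase.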